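A: Phosphorus, oxygen, hydrides and an alkene all sit next to the metal here: `[RhH2+:5]<-1<-2(<-[P:4](C)(C)c3ccccc3[P:1]2(C)C)(<-[OH:6]C)<-[CH2:3]=[CH:2]1CNC(=[O:8])c1cnc2n(CCC#CC)ncc2c1N>>[RhH+:5]<-1([C@H:2](CNC(c2c(N)c3cnn(CCC#CC)c3nc2)=[O:8])[CH3:3])(<-[OH:6]C)<-[P:4](C)(c2ccccc2[P:1]1(C)C)C`

B: In the starting complex Rh5 carries bis(dimethylphosphino)benzene and methanol. H5 and a further hydride also sit on Rh5, and the alkene C2-C3 lies side-on to it. H6 sits on the methanol oxygen. C2 carries a methylene that leads through an amide nitrogen to the carbonyl with O8, and that carbonyl sits on a pyridine ring fused to a pyrazole. The pyridine ring bears an amino group, and a pyrazole nitrogen bears a pentynyl chain.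

A: The change drawn is an insertion of an alkene into one rhodium-hydrogen bond of a cationic dihydride.

B: Where do the structures come from?

A: The geometries and energies stem from OrbMol v2, which is a neural network potential.

B: The system holds a single positive charge overall, and the counterion was left out. The alkene starts lined up with the bond from Rh5 to H5, so no turn is in the barrier.

A: This is a single step of the cycle, from a complex taken as formed.

B: Forms with the ligands rearranged were not computed.

A: A forecast came first, and it saw the structures, the kind of step and a remark on the starting form, and no number.

B: The forecaster read the metal as a cationic rhodium dihydride, electron-poor, with its hydrides held fairly weakly, and it took the compact diphosphine as a strong donor that added little crowding. It regarded methanol as a weak, labile donor that left the metal flexible. It judged that the aligned alkene needed little reorganisation before the hydrogen moved. It saw the hydrogen going to terminal C3 while C2 slid toward the metal, and it charged a little for that hindered branched alkyl. It thought O8 could lean toward the cationic metal and ease the saddle, though this might also deepen the start. It took hydride transfer on a cationic centre as very easy and the step as neutral or downhill, and it settled on a small barrier. At the saddle it let Rh5-H5 stretch only modestly, the hydrogen still being bonded to rhodium as C3 approached.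

A: Which bonds change in the calculation?

B: C3-H5 forms, and Rh5-H5 and Rh5-C3 pass into an agostic contact. At the end H5 and C3 are held by Rh5 in an agostic contact that is not drawn.

A: What happens to Rh5-H5 along the way?

B: Rh5-H5 is 1.58 Å in the reactant form, 1.63 Å at the saddle and 1.85 Å in the product form. On Rh5-H5 at the saddle the forecaster gave 1.69 Å, which is 0.06 Å too long. Rh5-C3 moves from 2.27 Å through 2.24 Å in the transition structure to 2.32 Å. C3-H5 is 1.19 Å in the product form. No length is given for C3-H5 in the transition state, where the method is less sure.

A: And the remaining atoms?

B: Rh5-C2 is 2.16 Å at the saddle and 2.07 Å in the product form. Rh5-P1 is 2.35 Å in the reactant form, 2.30 Å at the saddle point and 2.22 Å in the product form. Rh5-P4 moves from 2.25 Å through 2.30 Å in the transition structure to 2.34 Å. C2-C3 runs from 1.37 Å through 1.42 Å in the transition structure to 1.49 Å. In the reactant form the angle C2-Rh5-H5 is about 105°, at the transition state about 80°, in the product form 70°. The contact H6···O8 stays at 1.7 Å throughout.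

A: OrbMol v2 aims to copy ωB97M-V/def2-TZVPD, and a small network taught at this level on like steps corrected the electronic energies.

B: Where is the zero?

A: Counting starts at the starting form, with gas-phase electronic energy.

B: The insertion carries a barrier that comes to 5.6 kcal/mol.

A: The barrier rests on one initial conformer.

B: On the barrier the forecaster gave 6.0 kcal/mol, which is 0.4 kcal/mol too high. End minus start comes to 0.4 kcal/mol, and the two count as level. Electronic energies contain no zero-point energy, while a hydrogen moves in this step.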